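`C[CH:6](C)[C:1]([N:3]1[CH2:2]CC(NC(=O)Nc2ccc(OC(F)(F)F)cc2)C[CH2:5]1)=[O:4]` From the trifluoromethoxy group the chain runs through a para-substituted benzene ring and a urea to a piperidine ring, whose nitrogen N3 carries the carbonyl carbon C1; C1 also holds O4 and the isopropyl carbon C6. The moving part is the bond C1-N3, with the ring methylene carbons C2 and C5 on the nitrogen side. The step is a rotation about the carbon-nitrogen bond of a tertiary amide. The drawing makes C2 and C5 equivalent: the two ends differ only in how the rest is folded. OrbMol v2, a neural network potential, gave the geometries and energies.

The forecaster began with the amide bond, where the lone pair on N3 spreads into the carbonyl and gives C1-N3 partial double-bond character; turning the bond breaks that overlap, and this was taken to set the barrier. At the saddle point the forecaster pictured N3 going pyramidal, its lone pair lying roughly in the carbonyl plane and the bond relaxing toward a single-bond length. A simple tertiary amide in the gas phase, with nothing around it to stabilise its polar ground state, supplied the starting estimate. The isopropyl group pressing on C5 at the start was judged to strain the planar ground state, and partial release of that strain on twisting trimmed the estimate, while the good donor power of the ring nitrogen offset this a little. The forecaster saw the two ends as exchanging C2 and C5, equivalent positions across a local mirror through N3 and the substituted ring carbon opposite, and placed them at almost the same energy. Only a small residual remained, from the distant urea and aryl arm, which was thought to sense the change only if it folded back toward O4.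

The measure is electronic energy in the gas phase, the zero the starting minimum. The calculation finds a barrier of 14.7 kcal/mol. Only one starting conformer was followed. On the barrier the forecaster said 14.5 kcal/mol, which is 0.2 kcal/mol too low. The profile also gives 11.8 kcal/mol for the reverse step. The step ends 2.9 kcal/mol above its start. The guess for end minus start, 0.1 kcal/mol, lay 2.8 kcal/mol too low. The potential was trained to reproduce ωB97M-V/def2-TZVPD.

The geometry follows the same path. In the starting form C2 stands on the side of O4, and in the final form C5 does. Two dihedral angles track the turn of the ring against the carbonyl group. The torsion angle O4-C1-N3-C5 moves from about 180° through 62° at the top of the barrier to about 0°. In the starting form the dihedral angle O4-C1-N3-C2 is about 0°, at the top of the barrier -66°, in the final form about 175°. At the top of the barrier C2 and C5 straddle the carbonyl plane and lean toward O4. The atoms at both ends of the axis also answer the motion. The total of the bond angles around N3 reads about 335° at the top of the barrier, against 360° in the starting form and 360° in the final form. C1-O4 is 1.22 Å in the starting form, 1.21 Å at the top of the barrier and 1.22 Å in the final form. At the top of the barrier C1-C6 comes to 1.51 Å; it is 1.53 Å in the starting form and 1.53 Å in the final form. A turn about C6-C1 comes with the motion. The bond can also turn with the nitrogen pyramid inverted; that saddle point was not computed. The last comparison concerns the axis itself. At the top of the barrier C1-N3 comes to 1.44 Å; it is 1.37 Å in the starting form and 1.37 Å in the final form. On the axis at the saddle point the forecaster said 1.45 Å, which is 0.01 Å too long.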